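`C[C:8]1=[C:4](c2ncco2)[CH2:9][C:1](=[O:2])[CH2:7]1>>C[C:8]([C:4](c1ncco1)=[CH2:9])=[CH2:7].[C-:1]#[O+:2]`

`C[C:8]1=[C:4](F)[CH2:9][C:1](=[O:2])[CH2:7]1>>C[C:8]([C:4](F)=[CH2:9])=[CH2:7].[C-:1]#[O+:2]`

Each of the two reactions drawn here, read from left to right, is a cheletropic loss of carbon monoxide from a cyclic ketone to a diene.

The single change between the two structures: the group on C4, an oxazol-2-yl group in the oxazol-2-yl member and a fluorine atom in the fluoro member. Each reactant is a ketone in a five-membered carbon ring: C1 carries the carbonyl oxygen O2, the methylene carbons C7 and C9 flank C1, and C4 and C8 are joined by the ring's double bond, with a methyl group on C8. The bond changes are the same for both members. C9-C1 breaks and C7-C1 breaks, which takes C1 and O2 out of the ring; no new bond forms between separate atoms. In the remaining four-carbon chain, C9-C4 rises to a double bond, C8-C7 rises to a double bond, and C4-C8 drops to a single bond. C1-O2 rises to a triple bond. The varied group stands on C4, which is bonded directly to C9, an atom that loses a bond, and lies two bonds from C1. Its own bond to C4 stays intact. The products are carbon monoxide, from C1 and O2, and the open diene, with C7 and C9 as methylene ends and the methyl group and the varied group on the inner carbons C8 and C4.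

A barrier means, for both members, the height above the reactant at its lowest located minimum; the energies at both levels rest on the geometries optimised at B3LYP-D3(BJ)/def2-SVP; two barriers that lie 1.0 kcal/mol or less apart count as too close to call; every barrier below is an electronic energy in the gas phase. At M06-2X/def2-TZVP one finds a barrier of 56.0 kcal/mol for the oxazol-2-yl member and of 54.7 kcal/mol for the fluoro member: the two lie 1.3 kcal/mol apart, and the fluoro member has the lower barrier. At ωB97M-V/def2-TZVP the barrier is 58.6 kcal/mol for the oxazol-2-yl member and 56.9 kcal/mol for the fluoro member; the fluoro member's is the lower by 1.7 kcal/mol. From M06-2X/def2-TZVP to ωB97M-V/def2-TZVP the oxazol-2-yl member's barrier moves by +2.6 kcal/mol and the fluoro member's by +2.2 kcal/mol; the gap between the two, counted as the fluoro member's barrier less the oxazol-2-yl member's, changes from -1.3 kcal/mol to -1.7 kcal/mol, by 0.4 kcal/mol. With 320 pairs of 264 reactions of this class counted, the sizes of the moves have these medians: 2.4 kcal/mol for a barrier, 0.2 kcal/mol for a gap; for eight of ten gaps the move is 0.4 kcal/mol or less; of the 144 pairs with a called gap at M06-2X/def2-TZVP the order is the same at ωB97M-V/def2-TZVP for 123, the other way round for none and too close to call for 21; this pair is among those counted. Turning to a further pair of the class, the gap at ωB97M-V/def2-TZVP is usually found within 0.4 kcal/mol of the gap at M06-2X/def2-TZVP; against a gap's 0.2 kcal/mol, a barrier's own median move is 2.4 kcal/mol: twice as much or more; what is counted is what the change of level does to a pair's gap, not the error of either level. With 0.4 kcal/mol, the move of this pair's gap lies within the allowance of 0.4 kcal/mol; the order of the two holds, with the fluoro member the lower at M06-2X/def2-TZVP as at ωB97M-V/def2-TZVP.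

How often such an estimate holds was counted on some computed cases of the class; for further cases it may hold less often.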